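Which bonds have to be made in `CN(C)C(=O)[c:5]1[n:11][n:2][cH:8][n:7][n:3]1.[CH:9]#[CH:4]>>CN(C)C(=O)[C@@:5]12[N:11]=[N:2][C@@H:8]([N:7]=[N:3]1)[CH:4]=[CH:9]2`? C5-C9 and C8-C4 form, and you will find no pair of bonded atoms that comes apart. The step drawn here, read from left to right, is a Diels-Alder reaction of an azine with an alkyne. What are the two molecules? On the left you have `CN(C)C(=O)[c:5]1[n:11][n:2][cH:8][n:7][n:3]1`, a six-membered ring of four nitrogens and two carbons; go round it and you meet C5, N11, N2, C8, N7 and N3. The two ring carbons, C5 and C8, stand across the ring from each other, with a nitrogen pair on either side. The other molecule, `[CH:9]#[CH:4]`, is the bare alkyne, with C9 and C4 joined by a triple bond and one hydrogen on each. What sits at the reacting atoms? C5 carries the dimethylamide group, attached through its carbonyl carbon, and C8 carries a hydrogen. Where do the double bonds go? C5-N3, C5-N11, N2-C8 and N7-C8 each drop to a single bond, N3-N7 and N11-N2 each rise to a double bond, and C9-C4 drops to a double bond. What is new in the product? A two-carbon bridge now spans the old ring from C5 to C8, giving a bicycle; C5 bears the amide carbon, N3, N11 and C9, and C8 bears its hydrogen, N2, N7 and C4. In the steps of this class two molecules meet at the saddle point; either barrier is a height above the separated molecules; energies, harmonic frequencies and geometries are from B3LYP-D3(BJ)/def2-SVP, each gas ideal, 1 atm, 298.15 K. A free energy of activation holds more than the electronic barrier: the changes in zero-point energy and thermal enthalpy, and the entropy change times minus the temperature. This step's barrier goes from 7.7 kcal/mol in electronic energy to 20.0 kcal/mol in free energy: by +12.3 kcal/mol. At the saddle point the two partners travel and tumble as one body; the free motion that is lost shows in the entropy term, +12.2 kcal/mol by itself. Over 182 counted steps of the class: a median correction of +14.5 kcal/mol, +12.5 kcal/mol to +16.4 kcal/mol for four in five; this step's correction lies under that range. With 14.5 kcal/mol added, the electronic barrier met the barrier in free energy within 2.0 kcal/mol in at least four of five counted steps; the same serves for a further step of the class. For this step the sum is 22.2 kcal/mol, the computed barrier 20.0 kcal/mol: a gap of 2.2 kcal/mol, outside the margin.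

How often such an estimate holds was counted on some computed cases of the class; for further cases it may hold less often.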